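`C#[C:4][CH:9](C=C)[C-:2]=[NH2+:5]`

Which atoms are touched by making C2-C4 and breaking C9-C4 in `C#[C:4][CH:9](C=C)[C-:2]=[NH2+:5]>>C#[C:4]/[C:2]([NH2:5])=[CH:9]/C=C`? In this step a carbon-carbon bond forms, a carbon-carbon bond breaks, a carbon-carbon single bond becomes a double bond and a carbon-nitrogen double bond becomes a single bond; the steps of its class, steps that start from one molecule, taken from a public data set and computed anew, all share this pattern of bonds between the same elements. For the class it counts which bonds change and which of them share an atom, nothing else in the molecule; no member has more than 9 non-hydrogen atoms. Start with the reactant, an open-chain molecule with a single nitrogen at one end. C9 is its branching atom: it carries one hydrogen and a vinyl group, and it is joined to C4 and to C2. C4 is the inner carbon of an ethynyl group, whose terminal carbon bears a hydrogen. C2 has just two neighbours, C9 and N5, bears no hydrogen and carries a formal negative charge. N5 is joined to C2 by a double bond, bears two hydrogens and carries a formal positive charge, and the molecule as a whole is neutral. In the step, C9-C4 breaks and C2-C4 forms, while C2-N5 drops to a single bond and C2-C9 rises to a double bond. In the product, `C#[C:4]/[C:2]([NH2:5])=[CH:9]/C=C`, C2 bears the ethynyl group through C4 and an amino group through N5, C9 bears its hydrogen and the vinyl group, and every atom is formally uncharged. In this class one molecule passes through the saddle point; level, geometries and harmonic frequencies: B3LYP-D3(BJ)/def2-SVP, gas phase; both barriers count from the minimum at the reactant end of the path. Zero-point energy is what a molecule's vibrations keep at absolute zero; a barrier takes in its change from starting point to saddle point. This step's barrier is 26.0 kcal/mol in electronic energy and 24.0 kcal/mol with zero-point energy: a correction of -2.0 kcal/mol. -1.7 kcal/mol is the median correction over 114 of the class's steps, and -2.2 kcal/mol to -1.3 kcal/mol holds four in five of them; the step told here lies inside that range. With only the electronic barrier of a further step in hand: take off 1.7 kcal/mol, keep 0.5 kcal/mol as margin; at least four of five counted steps lay inside. For this step the median correction gives 24.3 kcal/mol, the computed barrier 24.0 kcal/mol: a gap of 0.3 kcal/mol, inside the margin.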